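`C[C:9](C)=[O+:4][O-:3].CC[OH:2]`

Two bonds have to form, C9-O2 and O3-H2, and one has to break, O2-H2. The reaction as drawn is `C[C:9](C)=[O+:4][O-:3].CC[OH:2]>>CC[O:2][C:9](C)(C)[O:4][OH:3]`. As drawn, from left to right, this step is a gas-phase addition of the O-H bond of a single water or alcohol molecule across a carbonyl oxide.

Read the structures one at a time. The carbonyl oxide `C[C:9](C)=[O+:4][O-:3]` has C9 carrying two methyl groups and doubly bonded to O4. O4 carries a formal positive charge and is singly bonded to O3, which carries a formal negative charge. The alcohol `CC[OH:2]` is ethanol, an ethyl group on O2 with H2 as the other atom on that oxygen. In the drawn product `CC[O:2][C:9](C)(C)[O:4][OH:3]`, C9 carries O2, O4 and the two methyl groups, and O3 carries the former H2. H2 has to leave O2 for O3, and O2 has to take up C9 as a new neighbour. On the way, C9-O4 drops to a single bond. A chemist reading this drawing wants to know where the top of the climb lies, how high it is, and in what order the atoms move.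

Two conventions hold for everything below. The level is B3LYP-D3(BJ)/def2-SVP in the gas phase and the energies are given in electronic energy, unless something else is named; a barrier is counted from the complex of the two partners. The bond orders are of Wiberg's kind, in the IAO basis.

The atoms to watch are C9, O3 and H2. 1% into the stretch of the path in which the bonds change, the electronic energy at B3LYP-D3(BJ)/def2-SVP in the gas phase stands at 5.6 kcal/mol above the complex of the two partners; C9-O2 is 2.34 Å long (bond order 0.10), O3-H2 is 1.72 Å long (0.14), O2-H2 is 1.00 Å long (0.74).

Where does the transition state lie? The transition state comes at 34% of the stretch of the path in which the bonds change.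

How high does it stand? The calculation gives a barrier in electronic energy above the complex of the two partners at B3LYP-D3(BJ)/def2-SVP in the gas phase that comes to 8.8 kcal/mol. Right beside that figure stands a barrier in electronic energy above the complex of the two partners at ωB97M-V/def2-TZVP//B3LYP-D3(BJ)/def2-SVP in the gas phase that comes to 8.1 kcal/mol.

How far have the three bonds come at that point? The three forming and breaking bonds have made 27% of their change in bond order at the transition state, on average: by that measure (under 40% early, over 60% late) it is early; where it lies on the way, in per cent of the stretch, is another measure.

H2 is the atom shared by O2-H2 and O3-H2. Do these two bonds change together or one after the other? Along the path O3-H2 and O2-H2 change together.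

And where along the stretch does each bond reach its midpoint? O3-H2 is half changed at 42% of the stretch of the path in which the bonds change, O2-H2 is half changed at 43% of that stretch, and C9-O2 is half changed at 44% of that stretch. The path has a single stage.

Now the same three bonds again: C9-O2, O3-H2 and O2-H2. 75% into the stretch of the path in which the bonds change, the electronic energy at B3LYP-D3(BJ)/def2-SVP in the gas phase stands at 12.8 kcal/mol below the complex of the two partners; C9-O2 is 1.64 Å long (bond order 0.78), O3-H2 is 0.99 Å long (0.74), O2-H2 is 1.65 Å long (0.13).

At 75% of that stretch the path is not yet at its end: the energy there lies 13.8 kcal/mol above the minimum at the product end of the path. The step as a whole carries a reaction energy in electronic energy between the minima at the two ends of the path at B3LYP-D3(BJ)/def2-SVP in the gas phase that comes to -26.6 kcal/mol.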